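`O=[C:8]1[CH2:5][CH:1]=[C:4]1c1ccoc1`

What can be trusted before any calculation is the drawing, so start there. The reactant holds a four-membered ring. Inside it the carbonyl carbon C8 is bonded to the methylene carbon C5 and to C4, and C4 carries the furan ring. C4 is doubly bonded to C1, which bears one hydrogen, and C1 is bonded to C5. Written out, the step is `O=[C:8]1[CH2:5][CH:1]=[C:4]1c1ccoc1>>O=[C:8]=[C:4](c1ccoc1)[CH:1]=[CH2:5]`. As drawn, from left to right, this step is an electrocyclic ring opening of a cyclobutenone to a vinylketene.

What must change can be read from the two sides. C8-C5 breaks. C8-C4 rises to a double bond, C1-C5 rises to a double bond, and C4-C1 drops to a single bond. The oxygen stays on C8, and the furan ring stays on C4. This list says what changes and leaves open how it happens, how much it costs and where the hardest moment lies.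

What would a forecaster expect who saw the structures alone? The forecaster reasoned that the electrons would reorganise in one concerted motion with no intermediate, so the path should show a single ascent and descent through one transition state. The forecaster pictured the hydrogens on C5 twisting as C8-C5 stretches. The forecaster argued that opening the ring should release energy, while the ketene should cost some of it back. The forecaster concluded that the two ends should lie close in energy, so the transition state should be central. The forecaster pictured C8-C5 partly broken at that point and the methylene group on C5 partly rotated. For the height, the forecaster started from the unsubstituted ring. The forecaster argued that the furan ring should ease the transition state by donating toward C4, so the barrier should come out somewhat below that of the unsubstituted ring. The forecaster judged the height from that comparison and named a single figure.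

Three things now have to be known: how high the pass is, where it lies, and whether anything interrupts the path. What follows is electronic energy at B3LYP-D3(BJ)/def2-SVP in the gas phase wherever nothing else is named, with each barrier counted from the minimum at the reactant end of the path. The bond orders are of Wiberg's kind, in the IAO basis.

The bond to watch is C8-C5, the one that breaks. 49% into the stretch of the path in which the bonds change, the electronic energy at B3LYP-D3(BJ)/def2-SVP in the gas phase stands at 26.2 kcal/mol above the minimum at the reactant end of the path; C8-C5 is 2.06 Å long (bond order 0.51).

Is that the summit, or does the path still have some way to climb? The transition state comes at 55% of the stretch of the path in which the bonds change. A position on the path says little until it is set beside the bond itself, so the next thing to check is the progress of the breaking bond. C8-C5 reaches half of its change at 51% of that stretch. On the question of place, the blind forecast that the transition state would be central holds: judged by how far the bond changes have come, the transition state is central.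

How high is the summit? The climb comes out as a 26.6 kcal/mol barrier in electronic energy above the minimum at the reactant end of the path at B3LYP-D3(BJ)/def2-SVP in the gas phase. Beside it stands a 29.1 kcal/mol barrier in electronic energy above the minimum at the reactant end of the path at ωB97M-V/def2-TZVP//B3LYP-D3(BJ)/def2-SVP in the gas phase. Turning to the height, the blind forecast of 27.0 kcal/mol for the barrier in electronic energy above the minimum at the reactant end of the path at B3LYP-D3(BJ)/def2-SVP in the gas phase came out 0.4 kcal/mol too high, which counts as a hit.

Does anything interrupt the ascent and the descent? The blind forecast that the path would run in one stage holds: the path has a single stage.

What remains is the descent, and C8-C5 is again the bond to look at. 96% into the stretch of the path in which the bonds change, the electronic energy at B3LYP-D3(BJ)/def2-SVP in the gas phase stands at 13.4 kcal/mol above the minimum at the reactant end of the path; C8-C5 is 2.46 Å long (bond order 0.11). The point at 96% of that stretch is not the path's end: its energy stands 11.5 kcal/mol above the minimum at the product end of the path. The calculation gives a reaction energy in electronic energy between the minima at the two ends of the path at B3LYP-D3(BJ)/def2-SVP in the gas phase that comes to 1.9 kcal/mol.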